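A: The forecaster could see the structures, the bonds that change, the level and the medium. It could see no number of the calculation, neither an energy nor a length.

B: Then give me what it had. What is the step?

A: Here it is as drawn: `c12c([C@@H:2]([O:1][C:4](=[O:8])C)[C@H:3]3OC(NC)=NC3=O)c[nH]c2cccc1>>c1c2c(c[nH]c2ccc1)/[CH:2]=[C:3]1/C(=O)N=C(O1)NC.[OH:8][C:4](=[O:1])C`.

B: And what does the drawing say?

A: As drawn, the step is a loss of acetic acid from an acetate.

A: In the reactant C2 bears O1 of the acetate, and C3 bears H3. C2-O1 breaks, C3-H3 breaks and O8-H3 forms. C4-O8 becomes single, while O1-C4 rises to a double bond and C3-C2 turns into a double bond.

B: What barrier did the forecaster reason toward?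

A: The forecaster pictured the acetate leaving C2 while O8 reached back for H3. It reasoned that the indole on C2 should stabilise the developing cation. It argued that the lone pair of the ring nitrogen would push through the ring into the empty orbital. The forecaster also judged H3 to be unusually acidic because C3 lies alpha to the ring carbonyl and bears the ring oxygen. It concluded that both features should bring the barrier down.

B: And the two bonds at the saddle point?

A: The forecaster expected C2-O1 to stretch a great deal, with ion-pair character. It reasoned that the acetate would turn basic only as it departed. It expected H3 to be in flight, with O8-H3 clearly longer than in the finished bond.

B: So to the calculation. How high is the step?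

A: Numbers mean gas-phase free energy (1 atm, 298 K, low modes after Grimme), counted from the path's first minimum. The energies and coordinates rest on a neural network potential, OrbMol v2. The potential imitates ωB97M-V in def2-TZVPD. The electronic energies were corrected by a small network trained on like steps at the potential's target DFT level. For the overall step the calculation finds a -4.3 kcal/mol reaction energy between the minima at either end, where the products lie together as one complex. The transition state carries a barrier of 39.9 kcal/mol, and the blind guess of 30.0 kcal/mol for the barrier came out 9.9 kcal/mol too low. The path was followed from a single starting conformer.

B: Take the carbon-oxygen bond at C2.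

A: The optimised structures have C2-O1 at 1.44 Å at the path's start and C2-O1 measuring 2.12 Å at the saddle. The forecast of 2.30 Å for C2-O1 proved 0.18 Å too long. GFN2-xTB provided the Wiberg bond orders. That same bond comes with a bond order of 0.24 for C2-O1 at the saddle point.

B: What about the acetate carbon and the two alkene carbons?

A: The saddle point has a bond order of 1.41 for C4-O8, a bond order of 1.50 for O1-C4 and a bond order of 1.22 for C3-C2.

B: Now the hydrogen, on the carbon side.

A: Here the geometries give C3-H3 of length 1.09 Å at the start of the path and C3-H3 measuring 1.27 Å in the transition state. The matching figure is a bond order of 0.51 for C3-H3.

B: And on the oxygen side?

A: The transition state has a bond order of 0.33 for O8-H3. The computed lengths are O8-H3 measuring 0.99 Å at the path's product end and O8-H3 measuring 1.35 Å at the transition state. The forecast of 1.32 Å for O8-H3 turned out 0.03 Å too short. The drawing leaves out a hydrogen bond from the former H3 to a carbonyl oxygen, present at the end. The thermal terms come from the potential without the correction.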